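`Cl[C:2]([CH:3]=[CH2:6])=[CH2:8].c1cc(C[CH:1]=[O:7])ccn1`

How much does the group on C2 of a diene matter to the barrier when that diene closes a ring with an aldehyde?

Take the chloro member as drawn: `Cl[C:2]([CH:3]=[CH2:6])=[CH2:8].c1cc(C[CH:1]=[O:7])ccn1>>Cl[C:2]1=[CH:3][CH2:6][O:7][C@@H:1](Cc2ccncc2)[CH2:8]1`. Every member uses the same aldehyde, `[O:7]=[CH:1]Cc1ccncc1`, whose aldehyde carbon C1 is joined through a methylene group to a pyridine ring. Two new bonds close the ring: C8-C1 forms and C6-O7 forms. At the transition state the reacting atoms make a ring of six atoms, running C1, C8, C2, C3, C6, O7 and back to C1. Comparing the two ends of the drawing, C1-O7 drops to a single bond. C8-C2 drops to a single bond, C3-C6 drops to a single bond, and C2-C3 rises to a double bond.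

What changes is one group. The four dienes are `[CH2:6]=[CH:3][C:2](=[CH2:8])Cl` for chloro, `[CH2:6]=[CH:3][C:2](=[CH2:8])C` for methyl, `[CH2:6]=[CH:3][C:2](=[CH2:8])C=O` for formyl and `[CH2:6]=[CH:3][C:2](=[CH2:8])F` for fluoro. The group sits on C2, an inner carbon of the diene, bonded directly to C8, the end that takes the aldehyde carbon, and to C3. C6, the end that takes the oxygen, is reached through C3. In the product the group stays on C2, now a ring carbon. By the atom attached to C2, the members fall into two pairs: chloro and fluoro put a halogen there, methyl and formyl put a carbon there. Formyl alone carries a carbon-oxygen double bond of its own.

What does the ring closure cost in each case? Unless something else is named, barriers are counted from the separated molecules and given in electronic energy, in the gas phase, at ωB97M-V/def2-TZVP//B3LYP-D3(BJ)/def2-SVP. Start with chloro against methyl: the barrier in electronic energy above the separated molecules at ωB97M-V/def2-TZVP//B3LYP-D3(BJ)/def2-SVP in the gas phase for the chloro member, 22.8 kcal/mol, is lower than that for the methyl member, 24.0 kcal/mol. Formyl and fluoro make the second pair: the barrier in electronic energy above the separated molecules at ωB97M-V/def2-TZVP//B3LYP-D3(BJ)/def2-SVP in the gas phase for the formyl member, 21.7 kcal/mol, and that for the fluoro member, 22.0 kcal/mol, are about the same. All four span a range of 2.3 kcal/mol between the lowest and the highest value of the barrier in electronic energy above the separated molecules at ωB97M-V/def2-TZVP//B3LYP-D3(BJ)/def2-SVP in the gas phase in the series. Beside that stands a range of 3.2 kcal/mol between the lowest and the highest value of the barrier in electronic energy above the separated molecules at B3LYP-D3(BJ)/def2-SVP in the gas phase in the series.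

Now look at the bonds being made, starting with the carbon-oxygen bond, C6-O7. How long is it at the transition state? In rising order of the length of C6-O7 at the transition state: the chloro member, 2.02 Å, and the fluoro member, 2.02 Å, about the same; the formyl member, 2.08 Å, and the methyl member, 2.08 Å, about the same. Does the barrier go along with the C6-O7 distance here? Among the four members, in two of the three pairs that differ in both, the lower barrier in electronic energy above the separated molecules at ωB97M-V/def2-TZVP//B3LYP-D3(BJ)/def2-SVP in the gas phase goes with the shorter C6-O7 distance at the transition state, in the other one with the longer: the two do not go one way together; in one further pair the barrier differs though that distance does not. Now the new carbon-carbon bond, C8-C1. The optimised structures have C8-C1 measuring 2.07 Å at the transition state of the chloro member and C8-C1 measuring 2.03 Å at the transition state of the methyl member. The other two have C8-C1 measuring 2.01 Å at the transition state of the formyl member and C8-C1 measuring 2.05 Å at the transition state of the fluoro member.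

Next come bond orders, and the bond orders are of Wiberg's kind, in the IAO basis, at B3LYP-D3(BJ)/def2-SVP. How far have the two new bonds come at the saddle point? On average the two forming bonds stand at 41% of their change in bond order at the transition state of the chloro member, and on average the two forming bonds stand at 41% of their change in bond order at the transition state of the methyl member. On average the two forming bonds stand at 41% of their change in bond order at the transition state of the formyl member, and on average the two forming bonds stand at 42% of their change in bond order at the transition state of the fluoro member. Placed on the path, the transition state is central in all four members. How evenly do the two bonds change? The calculation gives a synchronicity of 0.88 at the transition state of the chloro member and a synchronicity of 0.82 at the transition state of the methyl member. For the other two it has a synchronicity of 0.82 at the transition state of the formyl member, beside a synchronicity of 0.86 at the transition state of the fluoro member.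

One quantity remains, the energy of the whole reaction. Here the calculation has a reaction energy for the chloro member of -30.2 kcal/mol in electronic energy between the separate, relaxed molecules of the two sides at ωB97M-V/def2-TZVP//B3LYP-D3(BJ)/def2-SVP in the gas phase. Beside it stands a reaction energy for the methyl member of -29.8 kcal/mol in electronic energy between the separate, relaxed molecules of the two sides at ωB97M-V/def2-TZVP//B3LYP-D3(BJ)/def2-SVP in the gas phase. Then comes a reaction energy for the formyl member of -31.8 kcal/mol in electronic energy between the separate, relaxed molecules of the two sides at ωB97M-V/def2-TZVP//B3LYP-D3(BJ)/def2-SVP in the gas phase. Next to these stands a reaction energy for the fluoro member of -29.0 kcal/mol in electronic energy between the separate, relaxed molecules of the two sides at ωB97M-V/def2-TZVP//B3LYP-D3(BJ)/def2-SVP in the gas phase.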